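In `C[C:3](C)=[C:2]=O.CC(C)[CH:8]=[O:1]>>CC(C)[C@@H:8]1[C:3](C)(C)[C:2](=O)[O:1]1`, C3-C8 and C2-O1 are the new bonds. C3-C2 and C8-O1 each drop to a single bond. The step drawn here, read from left to right, is a [2+2] cycloaddition of a ketene with a carbonyl compound to a beta-lactone. The ketene `C[C:3](C)=[C:2]=O` is a chain of three atoms, C3, C2 and the oxygen on C2, joined by two double bonds. C3 carries two methyl groups, and C2 has no substituent. The aldehyde `CC(C)[CH:8]=[O:1]` has its double bond between C8 and O1. C8 carries one hydrogen and an isopropyl group, and O1 is bonded to C8 alone. The product `CC(C)[C@@H:8]1[C:3](C)(C)[C:2](=O)[O:1]1` is a single molecule with a four-membered ring. Its ring atoms, in sequence, are O1, C2, C3 and C8. C2 is a carbonyl carbon whose other oxygen is O1. C3 bears the two methyl groups and has four carbon neighbours. C8 bears one hydrogen and the isopropyl group, beside its ring neighbours C3 and O1. With four different neighbours, C8 is a stereocentre, and the drawing gives one configuration there. Neither reactant holds a stereocentre as drawn. Every atom of both reactants stands in the product. Reaction energies are differences between the separate, relaxed molecules of the two sides; the geometries come from B3LYP-D3(BJ)/def2-SVP and stay the same at both levels; the comparison is of electronic energies in the gas phase. This step's reaction energy reads -34.6 kcal/mol at B3LYP-D3(BJ)/def2-SVP and -28.7 kcal/mol at B3LYP-D3(BJ)/def2-TZVP: a shift of +5.9 kcal/mol. Over 383 counted steps of this class, the shift has a median of +6.3 kcal/mol, eight of ten from +5.4 kcal/mol to +7.4 kcal/mol; among those counted, this step lies inside that span. Given a further step of the class, the class's rule gives that step's reaction energy at B3LYP-D3(BJ)/def2-TZVP as the one at B3LYP-D3(BJ)/def2-SVP plus 6.3 kcal/mol, with a margin of 1.1 kcal/mol (how far that span reaches from its median); that margin is on the change of level alone. This step by the rule: -34.6 kcal/mol plus 6.3 kcal/mol comes to -28.3 kcal/mol; at B3LYP-D3(BJ)/def2-TZVP the calculation gives -28.7 kcal/mol; the two values lie 0.4 kcal/mol apart, inside the margin. For steps of this kind the more reliable ωB97M-V/def2-TZVP puts the reaction energy about 7 kcal/mol lower than B3LYP-D3(BJ)/def2-TZVP does, which would make it about -36 kcal/mol for this step.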